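The reaction `C[Si:5](C)(C)[N:3]1C[C@H](CC#N)[C:6]1=[O:2]>>C[Si:5](C)(C)[O:2][C:6]1=[N:3]C[C@@H]1CC#N` asks for one bond to be made, Si5-O2, and one to be broken, Si5-N3. As drawn, from left to right, this step is a 1,3-shift of a silyl group from nitrogen to oxygen. The reactant is a four-membered lactam carrying a trimethylsilyl group on its nitrogen. Its ring consists of N3, C6, a methylene carbon and a methine carbon: N3 is bonded to C6 and to the methylene carbon, the methylene carbon to the methine carbon, and the methine carbon back to C6. Outside the ring, N3 bears Si5 and has no hydrogen. Si5 bears three methyl groups in addition to N3. C6 is the carbonyl carbon of the lactam, double-bonded to O2, and O2 has no other neighbour. The methine carbon carries a hydrogen and a cyanomethyl group, whose methylene carbon links the ring to the cyano group. Neither the methine carbon nor the cyanomethyl group is among the reacting atoms, and the drawn configuration at that carbon is the same on both sides of the arrow. In the reactant, the reacting atoms form the open chain Si5, N3, C6, O2, and Si5 and O2 are not bonded to each other. Besides the two silicon bonds, two further bonds change: N3-C6 rises to a double bond and C6-O2 drops to a single bond. The product keeps the four-membered ring, now with a carbon-nitrogen double bond in it: N3 bears no silicon, O2 links Si5 to C6, and C6 bears O2, N3 and the methine carbon. Electronic energies in the gas phase, barriers from the reactant at its lowest located minimum; both levels on geometries from B3LYP-D3(BJ)/def2-SVP. 38.6 kcal/mol at B3LYP/def2-SVP, 39.8 kcal/mol at B3LYP-D3(BJ)/def2-SVP: this step's barrier moves by +1.2 kcal/mol between the two. Of its class 77 steps are computed alike: for them that move has a median of +1.0 kcal/mol, and eight of ten lie between +0.5 kcal/mol and +1.5 kcal/mol: this step lies inside that span. A next step of this class computed alike: its barrier at B3LYP/def2-SVP plus the class's median, give or take 0.5 kcal/mol, is what to expect at B3LYP-D3(BJ)/def2-SVP: it held in eight of ten or more of these steps. For this step the sum is 39.6 kcal/mol and the barrier at B3LYP-D3(BJ)/def2-SVP 39.8 kcal/mol: 0.2 kcal/mol apart, within the allowance.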